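I start with what is drawn. The reactant is `CC(C)(C)/[CH:4]=[CH:9]/[CH2:5][O:1][C:7](C)=[CH2:8]`. O1 links two pieces. On one side it holds C7, which carries a methyl group and a double bond to the methylene end C8. On the other side it holds the methylene C5, then the double bond between C9 and C4. C4 carries a tert-butyl group.

I count the chain: C8, C7, O1, C5, C9, C4. Its two ends are C8 and C4. The product is `CC(C)(C)[C@@H:4]([CH2:8][C:7](C)=[O:1])[CH:9]=[CH2:5]`. I compare the two drawings bond by bond. C8-C4 forms. O1-C5 breaks. C7-O1 rises to a double bond, which gives the methyl ketone. C5-C9 rises to a double bond, which gives the vinyl group. C8-C7 drops to a single bond. C9-C4 drops to a single bond. C4 becomes a stereocentre, holding the tert-butyl group, the vinyl group and the new methylene C8.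

At the saddle point the reacting atoms form a ring of six atoms, in a chair shape. The saddle point and the minima on both sides were optimised at B3LYP-D3(BJ)/def2-SVP. Every other level is a single point on those structures.

Now I need an energy, and a convention for it. I fix that once: unless something else is named, an energy here is an electronic energy at B3LYP-D3(BJ)/def2-SVP in the gas phase, and a barrier is counted from the reactant at its lowest located minimum.

What is open? How high is the barrier at the geometry's own level? How much does the number differ when I recompute the energies at each of the other three levels? Which way does each shift go?

I take the shifts one level at a time. I begin with the other hybrid in the same basis set: set against B3LYP-D3(BJ)/def2-SVP, PBE0-D3(BJ)/def2-SVP//B3LYP-D3(BJ)/def2-SVP raises the barrier, counted from the reactant at its lowest located minimum, by 3.0 kcal/mol, both in electronic energy in the gas phase. Next I keep that basis set and turn to the range-separated level: set against B3LYP-D3(BJ)/def2-SVP, ωB97X-D/def2-SVP//B3LYP-D3(BJ)/def2-SVP raises the barrier, counted from the reactant at its lowest located minimum, by 6.6 kcal/mol, both in electronic energy in the gas phase. Then the same functional with the triple-zeta basis set: set against B3LYP-D3(BJ)/def2-SVP, ωB97X-D/6-311+G(d,p)//B3LYP-D3(BJ)/def2-SVP raises the barrier, counted from the reactant at its lowest located minimum, by 4.5 kcal/mol, both in electronic energy in the gas phase.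

Now the barriers themselves, same order. At the geometry's own level I have a 27.8 kcal/mol barrier in electronic energy above the reactant at its lowest located minimum at B3LYP-D3(BJ)/def2-SVP in the gas phase. The second level yields a 30.9 kcal/mol barrier in electronic energy above the reactant at its lowest located minimum at PBE0-D3(BJ)/def2-SVP//B3LYP-D3(BJ)/def2-SVP in the gas phase. The third comes out as a 34.4 kcal/mol barrier in electronic energy above the reactant at its lowest located minimum at ωB97X-D/def2-SVP//B3LYP-D3(BJ)/def2-SVP in the gas phase. The fourth returns a 32.3 kcal/mol barrier in electronic energy above the reactant at its lowest located minimum at ωB97X-D/6-311+G(d,p)//B3LYP-D3(BJ)/def2-SVP in the gas phase.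

What about the reaction energy? The optimisation level puts it as a reaction energy of -16.4 kcal/mol in electronic energy between the separate, relaxed molecules of the two sides at B3LYP-D3(BJ)/def2-SVP in the gas phase. For the second level I note a reaction energy of -17.5 kcal/mol in electronic energy between the separate, relaxed molecules of the two sides at PBE0-D3(BJ)/def2-SVP//B3LYP-D3(BJ)/def2-SVP in the gas phase. For the third I note a reaction energy of -18.6 kcal/mol in electronic energy between the separate, relaxed molecules of the two sides at ωB97X-D/def2-SVP//B3LYP-D3(BJ)/def2-SVP in the gas phase. The fourth closes the set with a reaction energy of -19.1 kcal/mol in electronic energy between the separate, relaxed molecules of the two sides at ωB97X-D/6-311+G(d,p)//B3LYP-D3(BJ)/def2-SVP in the gas phase.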